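The groups on the reacting atoms can be read straight off the drawing: `O=C1CC[N+:8](=[CH2:6])[N-:4]1.CC[C:2](C)=[CH2:9]>>CC[C@@:2]1(C)[CH2:6][N:8]2CCC(=O)[N:4]2[CH2:9]1`. As drawn, from left to right, this step is a 1,3-dipolar cycloaddition of an azomethine imine to an alkene. In the azomethine imine `[CH2:6]=[N+:8]1CCC(=O)[N-:4]1`, N8 carries the positive charge and is double-bonded to C6, a methylene end. N4 carries the negative charge and is bonded to the carbonyl carbon. N4 and N8 both belong to a five-membered ring that also holds the carbonyl carbon and two methylene carbons. The alkene `[CH2:9]=[C:2](C)CC` has C9 as its methylene end, and C2, at the other end of the double bond, bears a methyl group and an ethyl group. C6-C2 forms and N4-C9 forms. C6-N8 drops to a single bond, and C2-C9 drops to a single bond. In the product `CC[C@@:2]1(C)[CH2:6][N:8]2CCC(=O)[N:4]2[CH2:9]1`, a new five-membered ring made of C2, C6, N8, N4 and C9 shares N4 and N8 with the original ring. C2 now holds four different carbon groups: methyl, ethyl, C6 and C9. The formal charges on N4 and N8 are gone. The geometries are those optimised in the gas phase, and a solvent model enters by single-point energies on them; a barrier is counted from the separated molecules; the barriers told here are electronic energies, all at B3LYP-D3(BJ)/def2-SVP. From the gas phase to a conductor-like polarizable continuum model of toluene this step's barrier goes from 9.7 kcal/mol to 12.0 kcal/mol, and the shift is +2.3 kcal/mol. Among the steps counted for the class, 222 in all, eight of ten shifts lie from +0.8 kcal/mol to +2.6 kcal/mol, around a median of +1.6 kcal/mol; this step belongs to those counted and lies within that span. When a further step of the class is taken up, add 1.6 kcal/mol to the value in the gas phase, and the result estimates that step's barrier in the conductor-like model of toluene, the margin being 1.0 kcal/mol (so far does the span reach from its median); the margin is as wide as the shift scatters in the class and says nothing of a model's accuracy; with 1.0 kcal/mol of margin on 1.6 kcal/mol, eight cases of ten share the sign of the shift, while its size runs from +0.8 kcal/mol to +2.6 kcal/mol. Carried out on this step, the rule gives 9.7 kcal/mol plus 1.6 kcal/mol, that is 11.3 kcal/mol; in the conductor-like model of toluene the calculation finds 12.0 kcal/mol, so that 0.7 kcal/mol lies between the two, inside the margin; the barrier in the gas phase, left as it is, lies 2.3 kcal/mol from the value computed in the conductor-like model of toluene.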